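`CC[C:9](=[CH2:8])[CH2:6][O:3][S@@:7](=O)c1ccccc1`

A phenyl ring, a doubly bonded oxygen and the singly bonded oxygen O3 sit on the sulfur atom S7 of the reactant `CC[C:9](=[CH2:8])[CH2:6][O:3][S@@:7](=O)c1ccccc1`, and S7 is drawn with a defined configuration. O3 links S7 to the methylene carbon C6. C6 stands next to C9, which bears an ethyl group and a double bond to the terminal methylene carbon C8. The product is `CC[C:9]([CH2:8][S:7](=O)(c1ccccc1)=[O:3])=[CH2:6]`. The step drawn here, read from left to right, is a [2,3] rearrangement of an allyl sulfinate to an allyl sulfone. C6-O3 breaks, and C8-S7 forms in the same step. C8-C9 drops to a single bond, C9-C6 rises to a double bond, and O3-S7 rises to a double bond. At the saddle point the reacting atoms C8, C9, C6, O3 and S7 form a ring of five atoms. New in the product is the carbon-sulfur bond: S7 now bears C8 and two doubly bonded oxygens, C8 is a methylene carbon between S7 and C9, and C6 is the terminal methylene carbon of the new double bond. Harmonic frequencies, geometries and energies all come from B3LYP-D3(BJ)/def2-SVP, gas phase; both barriers are heights above the reactant at its lowest located minimum; throughout this class one molecule passes through the saddle point. A barrier with zero-point energy is the electronic barrier plus the change in the energy that vibrations retain at absolute zero. In electronic energy the barrier is 36.6 kcal/mol, with zero-point energy 34.9 kcal/mol: this step's correction comes to -1.7 kcal/mol. In the 98 steps counted for this class the median correction is -1.2 kcal/mol, four in five from -1.5 kcal/mol to -0.9 kcal/mol; this step's correction lies under that range. With only the electronic barrier of a further step in hand: take off 1.2 kcal/mol, keep 0.3 kcal/mol as margin; at least four of five counted steps lay inside. The rule's answer for this step is 35.4 kcal/mol, the calculated barrier 34.9 kcal/mol; they part by 0.5 kcal/mol: outside the margin.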